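`C[Si](C)(C)c1cc[c:5]([C:1](=O)[N:2]=[N+:9]=[N-:7])cc1`

The carbonyl carbon C1 is bonded to the ring carbon C5 on one side and to N2 on the other, and N2 heads the azide chain N2, N9, N7. A trimethylsilyl group stands on the ring carbon para to C5. The reaction as drawn is `C[Si](C)(C)c1cc[c:5]([C:1](=O)[N:2]=[N+:9]=[N-:7])cc1>>C[Si](C)(C)c1cc[c:5]([N:2]=[C:1]=O)cc1.[N:9]#[N:7]`. The ring moves from C1 to N2: C5-N2 forms, while C5-C1 and N2-N9 break, and N9 and N7 leave as dinitrogen. C1-N2 rises to a double bond, and N9-N7 to a triple bond. The step drawn here, read from left to right, is a Curtius rearrangement.

How high is the saddle point of this change, and what becomes of that height when the kind of energy, the level or the medium is varied? What follows is electronic energy at ωB97M-V/def2-TZVP on geometries from B3LYP-D3(BJ)/def2-SVP in the gas phase wherever nothing else is named, with each barrier counted from the reactant at its lowest located minimum. The calculation places the saddle point at a 31.8 kcal/mol barrier in electronic energy above the reactant at its lowest located minimum at ωB97M-V/def2-TZVP//B3LYP-D3(BJ)/def2-SVP in the gas phase.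

Zero-point energy is the first correction, and it brings a 28.6 kcal/mol barrier in electronic energy with zero-point energy above the reactant at its lowest located minimum at ωB97M-V/def2-TZVP//B3LYP-D3(BJ)/def2-SVP in the gas phase. A second figure stands beside it: going from electronic energy to electronic energy with zero-point energy at B3LYP-D3(BJ)/def2-SVP in the gas phase lowers the barrier, counted from the reactant at its lowest located minimum, by 3.2 kcal/mol. Enthalpy comes next, with a 29.2 kcal/mol barrier in enthalpy above the reactant at its lowest located minimum at ωB97M-V/def2-TZVP//B3LYP-D3(BJ)/def2-SVP in the gas phase. Here too there is a companion figure: going from electronic energy to enthalpy at B3LYP-D3(BJ)/def2-SVP in the gas phase lowers the barrier, counted from the reactant at its lowest located minimum, by 2.6 kcal/mol. The step then shows a 27.1 kcal/mol barrier in free energy (harmonic, 1 atm) above the reactant at its lowest located minimum at ωB97M-V/def2-TZVP//B3LYP-D3(BJ)/def2-SVP in the gas phase. Its companion reads the same way: going from electronic energy to free energy (harmonic, 1 atm) at B3LYP-D3(BJ)/def2-SVP in the gas phase lowers the barrier, counted from the reactant at its lowest located minimum, by 4.7 kcal/mol.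

The treatment of low modes after Grimme places each vibration's entropy between that of a harmonic oscillator and that of a free rotor, the softer the vibration the closer to the rotor, while zero-point energy and enthalpy stay harmonic. With that treatment the step has a 27.8 kcal/mol barrier in free energy (low modes after Grimme, 1 atm) above the reactant at its lowest located minimum at ωB97M-V/def2-TZVP//B3LYP-D3(BJ)/def2-SVP in the gas phase. The companion figure is this: going from electronic energy to free energy (low modes after Grimme, 1 atm) at B3LYP-D3(BJ)/def2-SVP in the gas phase lowers the barrier, counted from the reactant at its lowest located minimum, by 4.0 kcal/mol. Changing the standard state brings a 27.1 kcal/mol barrier in free energy (harmonic, 1 M) above the reactant at its lowest located minimum at ωB97M-V/def2-TZVP//B3LYP-D3(BJ)/def2-SVP in the gas phase and a 27.8 kcal/mol barrier in free energy (low modes after Grimme, 1 M) above the reactant at its lowest located minimum at ωB97M-V/def2-TZVP//B3LYP-D3(BJ)/def2-SVP in the gas phase.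

The structures can also stay in place while the method changes. With the saddle point and the minima on both sides kept as optimised at B3LYP-D3(BJ)/def2-SVP, the barrier in electronic energy above the reactant at its lowest located minimum in the gas phase comes to 40.9 kcal/mol at B3LYP-D3(BJ)/def2-SVP, 35.3 kcal/mol at B3LYP/6-31G(d), 34.1 kcal/mol at B3LYP-D3(BJ)/def2-TZVP, 36.6 kcal/mol at ωB97X-D/def2-TZVP and 31.8 kcal/mol at ωB97M-V/def2-TZVP. Each of these can be set against the method of the geometries. Going from B3LYP-D3(BJ)/def2-SVP to B3LYP/6-31G(d)//B3LYP-D3(BJ)/def2-SVP, in electronic energy in the gas phase, lowers the barrier, counted from the reactant at its lowest located minimum, by 5.5 kcal/mol. Going from B3LYP-D3(BJ)/def2-SVP to B3LYP-D3(BJ)/def2-TZVP//B3LYP-D3(BJ)/def2-SVP, in electronic energy in the gas phase, lowers the barrier, counted from the reactant at its lowest located minimum, by 6.7 kcal/mol. Going from B3LYP-D3(BJ)/def2-SVP to ωB97X-D/def2-TZVP//B3LYP-D3(BJ)/def2-SVP, in electronic energy in the gas phase, lowers the barrier, counted from the reactant at its lowest located minimum, by 4.2 kcal/mol.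

Solvent enters last, through two continuum models for each of two solvents. Going from the gas phase to a conductor-like polarizable continuum model of acetonitrile at B3LYP-D3(BJ)/def2-SVP, in electronic energy, lowers the barrier, counted from the reactant at its lowest located minimum, by 2.4 kcal/mol. Going from the gas phase to the SMD (solvation model based on density) continuum model of acetonitrile at B3LYP-D3(BJ)/def2-SVP, in electronic energy, lowers the barrier, counted from the reactant at its lowest located minimum, by 1.8 kcal/mol. Going from the gas phase to a conductor-like polarizable continuum model of toluene at B3LYP-D3(BJ)/def2-SVP, in electronic energy, lowers the barrier, counted from the reactant at its lowest located minimum, by 1.3 kcal/mol. Going from the gas phase to the SMD (solvation model based on density) continuum model of toluene at B3LYP-D3(BJ)/def2-SVP, in electronic energy, moves the barrier, counted from the reactant at its lowest located minimum, by 0.7 kcal/mol, which counts as about the same.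

The step has a reaction energy of -46.2 kcal/mol in electronic energy between the minima at the two ends of the path at B3LYP-D3(BJ)/def2-SVP in the gas phase. The step also has a reaction energy of -54.3 kcal/mol in electronic energy between the minima at the two ends of the path at ωB97M-V/def2-TZVP//B3LYP-D3(BJ)/def2-SVP in the gas phase.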